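The nitrone `COC(=O)C[N+:7](=[CH2:1])[O-:6]` has its reacting atoms grouped around N7. This nitrogen carries the formal positive charge, a double bond to C1, a single bond to O6, which carries the formal negative charge, and a methylene group that bears the ester group. C1 itself is a methylene end with two hydrogens. The alkyne `Fc1ccc([C:2]#[CH:5])cc1` has a triple bond between two unlike ends: C2 bears a phenyl ring with fluorine at its para position, and C5 bears a hydrogen.

Written out with its labels, the step is `COC(=O)C[N+:7](=[CH2:1])[O-:6].Fc1ccc([C:2]#[CH:5])cc1>>COC(=O)C[N:7]1[CH2:1][CH:5]=[C:2](c2ccc(F)cc2)[O:6]1`.

As drawn, from left to right, this step is a 1,3-dipolar cycloaddition of a nitrone to an alkyne.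

Two bonds form, and the drawing says which ends meet. C1 and C5 are joined in C1-C5, and O6 and C2 are joined in O6-C2. The oxygen thus ends up on the carbon that carries the phenyl ring, and the methylene carbon on the carbon that carries the hydrogen. As drawn, C1-N7 drops to a single bond. C5-C2 stands as a triple bond on the left of the arrow and as a double bond on the right of it. The methylene group with the ester stays on N7. The formal charges are gone in the product `COC(=O)CN1CC=C(c2ccc(F)cc2)O1`, which holds a ring of five atoms.

The path can now be followed at the two new bonds, by distance and by bond order. By bond order is meant the Wiberg bond order in the IAO basis, by charge the IAO charge. Unless something else is named, an energy here is an electronic energy at B3LYP-D3(BJ)/def2-SVP in the gas phase and a barrier is counted from the complex of the two partners. Look at C1 and C5, and at O6 and C2: once 24% of the stretch of the path in which the bonds change lies behind, the electronic energy at B3LYP-D3(BJ)/def2-SVP in the gas phase has come to 11.0 kcal/mol above the complex of the two partners; C1-C5 measures 2.35 Å (bond order 0.19), O6-C2 measures 2.39 Å (0.14).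

Where does the transition state lie? The transition state is reached at 36% of the stretch of the path in which the bonds change.

How high is that saddle point? The climb comes out as a 12.7 kcal/mol barrier above the complex of the two partners, in electronic energy at B3LYP-D3(BJ)/def2-SVP in the gas phase, and beside it stands a 15.6 kcal/mol barrier above the complex of the two partners, in electronic energy at ωB97M-V/def2-TZVP//B3LYP-D3(BJ)/def2-SVP in the gas phase.

How far have the forming bonds come at the transition state? At the transition state the two forming bonds stand, on average, at 29% of their change in bond order; under 40% counts as early and over 60% as late, so it is early; the per cent of the stretch measures something else, the place on the way. Along the path the bonds change in one stage.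

Turn again to C1-C5 and O6-C2: once 75% of the stretch of the path in which the bonds change lies behind, the electronic energy at B3LYP-D3(BJ)/def2-SVP in the gas phase has come to 11.7 kcal/mol below the complex of the two partners; C1-C5 measures 1.62 Å (bond order 0.91), O6-C2 measures 1.88 Å (0.67). From the point at 75% of that stretch the energy has 34.9 kcal/mol yet to fall to the minimum at the product end of the path. The step has a reaction energy of -46.6 kcal/mol between the minima at the two ends of the path, in electronic energy at B3LYP-D3(BJ)/def2-SVP in the gas phase.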